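Let us stand at the reactant end of the path, where every bond is still as drawn. You have two molecules. One is the alkoxide `CC(C)[O-:1]`, whose oxygen O1 carries the negative formal charge and sits on a carbon with two methyl groups. The other is `C[C:4]1(C)C[O:5]1`, a three-membered ring made of one oxygen and two carbons. Look at those two ring carbons. One is a methylene group; the other, C4, carries two methyl groups. In this reaction it is C4 that O1 goes for. The product is `CC(C)[O:1][C:4](C)(C)C[O-:5]`, an ether with the negative charge now on O5.

What has to happen to the bonds? Read it off the drawings. O1-C4 forms. C4-O5 breaks, and with it the ring opens. Nothing else on the skeleton changes its connections.

That leaves you with three questions. How high is the barrier? Where on the path does the top lie? And do the two bonds change in step, or does one run ahead of the other?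

To follow the bonds you need a yardstick: bond orders are Wiberg bond orders in the IAO basis. You also need a convention for the energies, to be noted once: the level is B3LYP-D3(BJ)/ma-def2-SVP (with p functions on hydrogen) in a conductor-like polarizable continuum model of methanol and the energies are given in electronic energy, unless something else is named; a barrier is counted from the complex of the two partners; the geometries were optimised in that medium too.

Now walk along. Stop at a point on the reactant side and look at C4, with O1 on one side and the ring oxygen O5 on the other: 26% into the stretch of the path in which the bonds change, the electronic energy at B3LYP-D3(BJ)/ma-def2-SVP (with p functions on hydrogen) in a conductor-like polarizable continuum model of methanol stands at 17.6 kcal/mol above the complex of the two partners; O1-C4 is 2.40 Å long (bond order 0.12), C4-O5 is 1.80 Å long (0.59).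

Where is the top? In the calculation, the transition state comes at 34% of the stretch of the path in which the bonds change. How high is it? The path itself has a barrier in electronic energy above the complex of the two partners at B3LYP-D3(BJ)/ma-def2-SVP (with p functions on hydrogen) in a conductor-like polarizable continuum model of methanol that comes to 18.2 kcal/mol. A second energy on the same geometries yields a barrier in electronic energy above the complex of the two partners at ωB97M-V/def2-TZVP//B3LYP-D3(BJ)/ma-def2-SVP (with p functions on hydrogen) in a conductor-like polarizable continuum model of methanol that comes to 20.5 kcal/mol.

What about the sequence of the two bonds? Here you can ask each bond where it passes the midpoint of its own change. For the ring bond, C4-O5 reaches half of its change at 36% of the stretch of the path in which the bonds change. For the ether bond, O1-C4 reaches half of its change at 57% of that stretch. As for the sequence, along the path O1-C4 lags behind C4-O5.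

Is there any resting place on the way, any intermediate with C4 bound to neither oxygen? The computed profile says that the path has a single stage.

Finally, go on to the product end and look at the same three atoms once more. Check where O1 now stands relative to C4, where O5 has gone, and where the energy lies against the starting complex: 95% into the stretch of the path in which the bonds change, the electronic energy at B3LYP-D3(BJ)/ma-def2-SVP (with p functions on hydrogen) in a conductor-like polarizable continuum model of methanol stands at 7.0 kcal/mol below the complex of the two partners; O1-C4 is 1.67 Å long (bond order 0.79), C4-O5 is 2.38 Å long (0.08).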